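I start with the drawing, `C1CC([C:9]([CH2:5][CH2:1][CH:3]=[CH2:6])=[CH2:4])C1`. C9 carries a cyclobutyl group, a terminal methylene C4 by a double bond, and the methylene C5 by a single bond. C5 is joined to C1, C1 to C3, and C3 ends in the methylene C6. That makes a chain of six carbons with a double bond at each end. C6-C4 forms. C1-C5 breaks. C6-C3 drops to a single bond and C9-C4 drops to a single bond. C3-C1 rises to a double bond and C5-C9 rises to a double bond. I write out the product, `C=CCCC(=C)C1CCC1`. It is the same molecule as the one I began with. At the transition state the reacting atoms form a ring of six atoms, and its shape is a boat.

What would one expect from that alone? The forecaster reasoned that identical molecules on both sides should leave no energy difference between them. For the barrier, the forecaster pictured the two allyl parts eclipsed in the boat and expected this to cost energy beyond what a chair would need. It thought the cyclobutyl group on C9 should steady the transition state somewhat. It assumed that the four-membered ring would stay closed and take no part.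

Now I need energies, and I fix the convention: unless something else is named, an energy here is an electronic energy at ωB97M-V/def2-TZVP on geometries from B3LYP-D3(BJ)/def2-SVP in the gas phase, and a barrier is counted from the reactant at its lowest located minimum. On the balance of the two sides, the blind forecast of 0.0 kcal/mol for the reaction energy in electronic energy between the separate, relaxed molecules of the two sides at ωB97M-V/def2-TZVP//B3LYP-D3(BJ)/def2-SVP in the gas phase is exactly the calculated value and counts as a hit. Next I want the height of the saddle point, and the calculation finds a barrier in electronic energy above the reactant at its lowest located minimum at ωB97M-V/def2-TZVP//B3LYP-D3(BJ)/def2-SVP in the gas phase that comes to 44.9 kcal/mol. The blind forecast of 41.0 kcal/mol for the barrier in electronic energy above the reactant at its lowest located minimum at ωB97M-V/def2-TZVP//B3LYP-D3(BJ)/def2-SVP in the gas phase lies 3.9 kcal/mol under the calculated value.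

One saddle point, several ways to quote it. I keep the geometries and change only the level: on the geometries optimised at B3LYP-D3(BJ)/def2-SVP, the saddle point's and those of the minima on both sides, the barrier in electronic energy above the reactant at its lowest located minimum in the gas phase comes to 38.5 kcal/mol at B3LYP-D3(BJ)/def2-SVP, 41.3 kcal/mol at B3LYP/6-31G(d), 42.8 kcal/mol at M06-2X/6-311+G(d,p), 43.1 kcal/mol at M06-2X/def2-TZVP and 44.9 kcal/mol at ωB97M-V/def2-TZVP. I go through the shifts one at a time. To begin, set against B3LYP-D3(BJ)/def2-SVP, B3LYP/6-31G(d)//B3LYP-D3(BJ)/def2-SVP raises the barrier, counted from the reactant at its lowest located minimum, by 2.8 kcal/mol, both in electronic energy in the gas phase. Next, set against B3LYP-D3(BJ)/def2-SVP, M06-2X/6-311+G(d,p)//B3LYP-D3(BJ)/def2-SVP raises the barrier, counted from the reactant at its lowest located minimum, by 4.3 kcal/mol, both in electronic energy in the gas phase. And then set against B3LYP-D3(BJ)/def2-SVP, M06-2X/def2-TZVP//B3LYP-D3(BJ)/def2-SVP raises the barrier, counted from the reactant at its lowest located minimum, by 4.6 kcal/mol, both in electronic energy in the gas phase.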